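The forecaster reasoned from the structures alone: `[N+](=O)([O-])/C=C1/N(CCN1)Cc1cs[c:8]([Cl:9])n1.c1c[n-:3]nc1>>[O-][N+](=O)/C=C1/N(Cc2n[c:8](-[n:3]3nccc3)sc2)CCN1.[Cl-:9]`. In kind, the step is an attack by an anion at an aromatic carbon that bears a halogen. C8-N3 forms and C8-Cl9 breaks in this step.

The forecaster reasoned that C8 should be the most electrophilic ring carbon because it sits between the ring sulfur and the ring nitrogen. It reasoned that this ring nitrogen should take up the negative charge as the nucleophile adds. The forecaster expected the side chain to add only a weak field effect because a methylene group separates it from the ring. The forecaster expected polarised hydrogens of the substrate to hold the anion, and it reasoned that this contact should add to the barrier. The forecaster judged the pyrazolide a delocalised and fairly weak nucleophile. It reasoned that the five-membered ring should be poor at spreading charge. The forecaster expected the anion to give up its stabilising contacts on attack, and it reasoned that charge should stay concentrated. The forecaster expected a single transition state close to the geometry of the addition adduct because chloride is a good leaving group. The forecaster inferred a value for the free energy barrier from these points. The forecaster pictured C8-N3 as largely but not fully formed at the saddle point. It expected C8-Cl9 to be stretched beyond its usual length because chloride departure should accompany the late stage of addition.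

The origin of geometries and energies is a neural network potential named OrbMol v2. Values are gas-phase free energy (1 atm, 298 K, low modes treated after Grimme), measured from the complex of both partners, unless noted. The step carries a reaction energy of -18.8 kcal/mol between the path's two minima, with the products still together as one complex. For the climb to the saddle point, the computation finds an 18.6 kcal/mol barrier. The blind forecast of 19.0 kcal/mol for the barrier ended up 0.4 kcal/mol too high. The path was traced from one initial conformer.

Next comes the geometry of the saddle point. Bond orders (Wiberg) and charges were taken from GFN2-xTB. The transition state shows a C8-N3 separation of 2.02 Å at the saddle point, and the product has C8-N3 of length 1.40 Å in the path's last minimum. The blind guess of 1.90 Å for C8-N3 in the transition structure lay 0.12 Å too short. The same structure carries a bond order of 0.36 for C8-N3, and beside it stands a bond order of 0.95 for C8-Cl9. On the chloride side, the reactant has C8-Cl9 of length 1.73 Å at the path's start, and the computed saddle point has a C8-Cl9 length of 1.75 Å at the saddle point. The forecast of 2.12 Å for C8-Cl9 was 0.37 Å too long. The potential stands in for ωB97M-V with def2-TZVPD. A shift fitted to DFT on similar steps lowered the energy of the saddle point by three tenths of a kcal/mol.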